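Let us put the molecule on the board, `C/[C:8]([C:3]#N)=[CH:9]/[CH:2]=O`, and read what sits where. C8 is an alkene carbon that carries a methyl group and the cyano group, whose carbon is C3. C9, the other alkene carbon, carries a hydrogen and the aldehyde group, whose carbon is C2. The products are `C[C:8]#[CH:9]` and `N#[C:3][CH:2]=O`. To get there, C8-C3 breaks and C2-C9 breaks, while C2-C3 forms. The cyano carbon thus moves from C8 to the aldehyde carbon, and the alkene carbons are left as the alkyne of the first product. The four reacting atoms C8, C9, C2 and C3 form a ring of four atoms at the transition state.

What would one say from the drawing alone? The forecaster reasoned that a four-membered cyclic arrangement with a migrating group would be costly, so it expected a barrier above that of ordinary pericyclic steps. It thought that the cyano group could bridge C8 and C2 while being partly bonded to both, and that this should make the migration cheaper. The forecaster judged the reaction to be strongly uphill, and it expected a late transition state for that reason. The forecaster pictured two stages through one transition state. It expected the cyano transfer to come first, with C2-C3 changing before C2-C9, and the lengthening of C2-C9 should come only afterwards.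

Now we walk the path. Two conventions before any number goes up. For the energies, the level is B3LYP-D3(BJ)/def2-SVP in the gas phase and the energies are given in electronic energy, unless something else is named; a barrier is counted from the minimum at the reactant end of the path. For the bonds, by bond order is meant the Wiberg bond order in the IAO basis, by charge the IAO charge.

We begin near the reactant end and look at how close the cyano carbon stands to the aldehyde carbon, and at the state of the two bonds that are to break: 3% into the stretch of the path in which the bonds change, the electronic energy at B3LYP-D3(BJ)/def2-SVP in the gas phase stands at 20.5 kcal/mol above the minimum at the reactant end of the path; C2-C3 is 2.34 Å long (bond order 0.04), C8-C3 is 1.46 Å long (1.06), C2-C9 is 1.52 Å long (0.96).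

What do we look at next? The same three contacts at the top of the profile, where we ask what C3 has with C2, what it keeps with C8, and what remains between C2 and C9. There, 58% into that stretch the energy stands at 94.4 kcal/mol; C2-C3 is 1.72 Å long (bond order 0.66), C8-C3 is 2.13 Å long (0.25), C2-C9 is 1.65 Å long (0.71). That point is the saddle point itself: the transition state lies at 58% of the stretch of the path in which the bonds change. Comparing the bonds in that structure, at the transition state, C2-C3 is further along than C2-C9, and at the transition state, C8-C3 is further along than C2-C9.

On the position of the saddle point, the blind forecast that the transition state would be late does not hold: judged by how far the bond changes have come, the transition state is central.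

Do the bonds change one after the other? We can mark where each bond crosses its midpoint. For the bond that C3 gives up, C8-C3 is half changed at 45% of the stretch of the path in which the bonds change. For its new partner, C2-C3 is half changed at 51% of that stretch. For the link between aldehyde and alkene, C2-C9 is half changed at 68% of that stretch. Between the two breaking bonds, along the path C2-C9 lags behind C8-C3. As for the sequence of the new bond and the aldehyde link, the blind forecast that C2-C3 would change before C2-C9 along the path holds: along the path C2-C3 changes before C2-C9. The forecast that the path would run in two stages does not hold: the path runs in one stage.

That leaves the height. The path's own top corresponds to a barrier of 94.4 kcal/mol in electronic energy above the minimum at the reactant end of the path at B3LYP-D3(BJ)/def2-SVP in the gas phase. A single-point energy on the same geometries yields a barrier of 93.6 kcal/mol in electronic energy above the minimum at the reactant end of the path at ωB97M-V/def2-TZVP//B3LYP-D3(BJ)/def2-SVP in the gas phase. Regarding the height of the climb, the blind forecast of 62.0 kcal/mol for the barrier in electronic energy above the minimum at the reactant end of the path at B3LYP-D3(BJ)/def2-SVP in the gas phase came out 32.4 kcal/mol too low.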